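`Fc1c(F)c(F)c([N:6]=[N+:5]=[N-:2])c(F)c1F.FC(F)(F)[C:8]#[C:4]C(F)(F)F`

The azide nitrogen N6 is bonded to a benzene ring that carries five fluorine atoms, and the terminal nitrogen N2 bears no substituent. Across from them, each alkyne carbon, C8 and C4, carries a trifluoromethyl group: `Fc1c(F)c(F)c([N:6]=[N+:5]=[N-:2])c(F)c1F.FC(F)(F)[C:8]#[C:4]C(F)(F)F>>Fc1c(F)c(F)c(-[n:6]2[n:5][n:2][c:4](C(F)(F)F)[c:8]2C(F)(F)F)c(F)c1F`. The step drawn here, read from left to right, is a 1,3-dipolar cycloaddition of an azide to an alkyne. Two bonds form, N6-C8 and N2-C4. The product holds a new five-membered ring.

How high is the saddle point between these partners? A number needs a convention first: unless the sentence names something else, read every energy as electronic energy at ωB97M-V/def2-TZVP on geometries from B3LYP-D3(BJ)/def2-SVP in the gas phase and every barrier as measured from the separated molecules. In the calculation, the saddle point presents a 13.0 kcal/mol barrier above the separated molecules, in electronic energy at ωB97M-V/def2-TZVP//B3LYP-D3(BJ)/def2-SVP in the gas phase.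

What does the same saddle point look like in other kinds of energy? Zero-point energy brings a 13.7 kcal/mol barrier above the separated molecules, in electronic energy with zero-point energy at ωB97M-V/def2-TZVP//B3LYP-D3(BJ)/def2-SVP in the gas phase. Enthalpy brings a 13.4 kcal/mol barrier above the separated molecules, in enthalpy at ωB97M-V/def2-TZVP//B3LYP-D3(BJ)/def2-SVP in the gas phase. The step to free energy yields a 26.8 kcal/mol barrier above the separated molecules, in free energy (harmonic, 1 atm) at ωB97M-V/def2-TZVP//B3LYP-D3(BJ)/def2-SVP in the gas phase.

And how are the soft vibrations handled? The treatment of low modes after Grimme gives each vibration an entropy between that of a harmonic oscillator and that of a free rotor, and the softer the vibration, the closer to the rotor, while zero-point energy and enthalpy stay harmonic. With this treatment the saddle point presents a 28.0 kcal/mol barrier above the separated molecules, in free energy (low modes after Grimme, 1 atm) at ωB97M-V/def2-TZVP//B3LYP-D3(BJ)/def2-SVP in the gas phase.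

Does the standard state enter too? With the other standard state, the harmonic treatment yields a 24.9 kcal/mol barrier above the separated molecules, in free energy (harmonic, 1 M) at ωB97M-V/def2-TZVP//B3LYP-D3(BJ)/def2-SVP in the gas phase. The low modes after Grimme then yield a 26.1 kcal/mol barrier above the separated molecules, in free energy (low modes after Grimme, 1 M) at ωB97M-V/def2-TZVP//B3LYP-D3(BJ)/def2-SVP in the gas phase.

From where does the count start? The two partners also form a complex, and this complex is the minimum at the reactant end of the path. Counted from the complex of the two partners the barrier in electronic energy at B3LYP-D3(BJ)/def2-SVP in the gas phase is 7.7 kcal/mol higher than counted from the separated molecules. Keep basis-set superposition in mind: with a double-zeta basis, partners that sit close use each other's basis functions, so the complex and the saddle point both come out a few kcal/mol too low relative to the separated molecules. Each kind of energy then has a second zero to count from. For the electronic energy, the complex as zero leads to an 18.1 kcal/mol barrier above the complex of the two partners, in electronic energy at ωB97M-V/def2-TZVP//B3LYP-D3(BJ)/def2-SVP in the gas phase. For the free energy, it leads to a 20.2 kcal/mol barrier above the complex of the two partners, in free energy (harmonic, 1 atm) at ωB97M-V/def2-TZVP//B3LYP-D3(BJ)/def2-SVP in the gas phase.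

Where does the step lead? The path ends at the minimum of the product, with its closed ring. The step has a reaction energy of -66.6 kcal/mol between the minima at the two ends of the path, in electronic energy at B3LYP-D3(BJ)/def2-SVP in the gas phase. The step also has a reaction energy of -71.0 kcal/mol between the minima at the two ends of the path, in electronic energy at ωB97M-V/def2-TZVP//B3LYP-D3(BJ)/def2-SVP in the gas phase.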